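`N#C[C:1]1(C#N)[CH2:9][N:6]1c1ccc(Cl)cc1`

The bonds to watch on this page are C1-C9, which has to be broken, and N6-C9, which has to gain a bond order: `N#C[C:1]1(C#N)[CH2:9][N:6]1c1ccc(Cl)cc1>>N#C[C-:1](C#N)[N+:6](c1ccc(Cl)cc1)=[CH2:9]`. As drawn, from left to right, this step is a ring opening of an aziridine to an azomethine ylide.

Take the starting material, `N#C[C:1]1(C#N)[CH2:9][N:6]1c1ccc(Cl)cc1`, as a chemist draws it on the bench notebook page: a three-membered ring of C1, C9 and N6. C1 is a ring carbon with no hydrogen on it; it carries two cyano groups, and its other two bonds run to C9 and to N6. C9 is the ring's methylene carbon, with two hydrogens, bonded to C1 and to N6. N6 is the ring nitrogen, with no hydrogen either; its third bond goes to a phenyl ring, and that phenyl ring carries a chlorine para to N6.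

C1-C9 breaks. This is the carbon-carbon bond of the ring, the one joining the carbon with the two cyano groups to the methylene carbon. N6-C9 rises to a double bond. No atom joins or departs in this step: one molecule goes in and one molecule comes out. Both cyano groups stay on C1, the chlorophenyl group stays on N6, and C1 and N6 stay bonded to each other.

The product, `[CH2:9]=[N+:6](c1ccc(Cl)cc1)[C-:1](C#N)C#N`, has no ring left apart from the phenyl ring. What is new in it is a double bond from N6 to the methylene end, a formal positive charge on N6 and a formal negative charge on C1, and the molecule as a whole stays neutral.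

Gas phase, electronic energies, barriers from the reactant at its lowest located minimum; the geometries come from B3LYP-D3(BJ)/def2-SVP. +0.6 kcal/mol: by so much this step's barrier moves from B3LYP-D3(BJ)/def2-SVP, 24.5 kcal/mol, to B3LYP-D3(BJ)/def2-TZVP, 25.1 kcal/mol. Over 57 steps of the class, computed alike, that change has a median of +0.6 kcal/mol; its middle eight tenths run from 0.0 kcal/mol to +0.6 kcal/mol: this step lies at the upper edge of that span. For a next step of this class computed alike: add the class's median to the barrier at B3LYP-D3(BJ)/def2-SVP and allow for 0.6 kcal/mol: so near the sum came to the barrier at B3LYP-D3(BJ)/def2-TZVP in eight of ten or more of these steps. For this step too the sum came within the allowance: 25.1 kcal/mol, 0.0 kcal/mol from its barrier at B3LYP-D3(BJ)/def2-TZVP. With the geometries unchanged, a better level, ωB97M-V/def2-TZVP, gives this step a barrier of 32.6 kcal/mol.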